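`COC(=O)C[CH:8](CC(=O)OC)[S:5][S@@:1](C)=[O:9]`

The ring in which the bonds change holds five atoms at the saddle point of this step, H8, C8, S5, S1 and O9, and the reaction as drawn is `COC(=O)C[CH:8](CC(=O)OC)[S:5][S@@:1](C)=[O:9]>>COC(=O)C[C:8](CC(=O)OC)=[S:5].C[S:1][OH:9]`. The step drawn here, read from left to right, is a syn elimination of a thiosulfinate over five centres, giving a thiocarbonyl compound and a sulfenic acid. The left side of the drawing has one molecule, the right side two, and none of the three carries a formal charge. In the starting molecule, C8 is a secondary carbon that bears H8, S5 and two identical arms, each a methylene group carrying a methyl ester. S5 is a divalent sulfur, bonded to C8 and to S1. S1 is the sulfinyl sulfur: it carries a methyl group, a double bond to O9 and the single bond to S5, and the drawing gives it a defined configuration. In this molecule the reacting atoms stand in an open chain, with H8 at one end, O9 at the other and four bonds between them. One new bond forms, H8-O9. The C8-H8 bond breaks, and the S5-S1 bond breaks as well, which parts the molecule into two fragments. In the same step C8-S5 rises to a double bond and S1-O9 drops to a single bond. New in the thiocarbonyl compound `COC(=O)C[C:8](=[S:5])CC(=O)OC` is the carbon-sulfur double bond at C8, which now bears S5 and the two arms. New in the sulfenic acid `C[S:1][OH:9]` is the hydroxyl group: S1 bears the methyl group and O9, and O9 bears the former H8. Measured from the reactant at its lowest located minimum, the two barriers share one level, B3LYP-D3(BJ)/def2-SVP, which also gave geometries and harmonic frequencies; the gas counts as ideal, 1 atm, 298.15 K; in this class one molecule passes through the saddle point. A Gibbs free energy of activation adds to the electronic barrier the changes in zero-point energy, thermal enthalpy and, times minus the temperature, entropy. A correction of -2.7 kcal/mol leads from this step's barrier of 16.4 kcal/mol in electronic energy to 13.7 kcal/mol in free energy. 32 steps counted for the class: a median correction of -3.3 kcal/mol, four in five between -3.8 kcal/mol and -2.8 kcal/mol; this step's correction lies over that range. With 3.3 kcal/mol taken off, the electronic barrier met the barrier in free energy within 0.5 kcal/mol in at least four of five counted steps; the same serves for a further step of the class. What the median correction gives here, 13.1 kcal/mol, misses the computed 13.7 kcal/mol by 0.6 kcal/mol: outside the margin.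

How often such an estimate holds was counted on some computed cases of the class; for further cases it may hold less often.

The def2-SVP basis is too small for the bonds of oxidised sulfur. B3LYP-D3(BJ)/def2-SVP puts this step's electronic barrier too low: on the same geometries ωB97M-V/def2-TZVP gives 26.5 kcal/mol.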